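`C[C:9](Cl)=[C:1]=O.CC(C(C)C)=[C:5]=[O:2]`

C9-C5 and C1-O2 are the two bonds to make in `C[C:9](Cl)=[C:1]=O.CC(C(C)C)=[C:5]=[O:2]>>C/C(C(C)C)=[C:5]1\[C@@:9](C)(Cl)[C:1](=O)[O:2]1`. Two more bonds change order as drawn: C9-C1 drops to a single bond, and C5-O2 drops to a single bond. Reading the structures: C9 carries a methyl group and the chlorine, C1 keeps its carbonyl oxygen, and C5 keeps its double bond to the carbon with the methyl and isopropyl groups. The drawn product has a four-membered ring.

As drawn, from left to right, this step is a [2+2] cycloaddition of two ketenes to a 4-alkylidene beta-lactone (the diketene type).

Note to self: one saddle point, several numbers for its barrier. How high is it, and in which kind of energy? What does each change of kind do to the number, and in which direction?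

Convention for these notes: the level is ωB97M-V/def2-TZVP//B3LYP-D3(BJ)/def2-SVP in the gas phase and the energies are given in electronic energy, unless something else is named; a barrier is counted from the separated molecules.

Start from the bare quantity, the electronic energy: this step has a barrier of 21.9 kcal/mol in electronic energy above the separated molecules at ωB97M-V/def2-TZVP//B3LYP-D3(BJ)/def2-SVP in the gas phase. What happens once zero-point energy comes in? The calculation then has a barrier of 22.5 kcal/mol in electronic energy with zero-point energy above the separated molecules at ωB97M-V/def2-TZVP//B3LYP-D3(BJ)/def2-SVP in the gas phase. Written as a shift, going from electronic energy to electronic energy with zero-point energy at B3LYP-D3(BJ)/def2-SVP in the gas phase moves the barrier, counted from the separated molecules, by 0.6 kcal/mol, which counts as about the same. Enthalpy is the next rung, and there the step stands at a barrier of 22.1 kcal/mol in enthalpy above the separated molecules at ωB97M-V/def2-TZVP//B3LYP-D3(BJ)/def2-SVP in the gas phase. As a shift again, going from electronic energy to enthalpy at B3LYP-D3(BJ)/def2-SVP in the gas phase moves the barrier, counted from the separated molecules, by 0.2 kcal/mol, which counts as about the same.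

With the plain harmonic treatment of the vibrations and a pressure standard state, the step comes out at a barrier of 35.2 kcal/mol in free energy (harmonic, 1 atm) above the separated molecules at ωB97M-V/def2-TZVP//B3LYP-D3(BJ)/def2-SVP in the gas phase. Seen as a shift, going from electronic energy to free energy (harmonic, 1 atm) at B3LYP-D3(BJ)/def2-SVP in the gas phase raises the barrier, counted from the separated molecules, by 13.3 kcal/mol.

The free energy of activation is the difference between the Gibbs energy of the saddle point and that of the starting molecules at a chosen standard state, and it is the quantity that enters a rate expression.

What does a different treatment of the low modes do? The Grimme version, still at the pressure standard state, has a barrier of 36.2 kcal/mol in free energy (low modes after Grimme, 1 atm) above the separated molecules at ωB97M-V/def2-TZVP//B3LYP-D3(BJ)/def2-SVP in the gas phase. Written the same way, going from electronic energy to free energy (low modes after Grimme, 1 atm) at B3LYP-D3(BJ)/def2-SVP in the gas phase raises the barrier, counted from the separated molecules, by 14.3 kcal/mol.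

Then the standard state: what changes when the molecules are counted at a concentration standard state? Back in the harmonic treatment, the step has a barrier of 33.3 kcal/mol in free energy (harmonic, 1 M) above the separated molecules at ωB97M-V/def2-TZVP//B3LYP-D3(BJ)/def2-SVP in the gas phase. For this kind, going from electronic energy to free energy (harmonic, 1 M) at B3LYP-D3(BJ)/def2-SVP in the gas phase raises the barrier, counted from the separated molecules, by 11.4 kcal/mol. The Grimme low modes at the concentration standard state make a barrier of 34.3 kcal/mol in free energy (low modes after Grimme, 1 M) above the separated molecules at ωB97M-V/def2-TZVP//B3LYP-D3(BJ)/def2-SVP in the gas phase. For that final kind, going from electronic energy to free energy (low modes after Grimme, 1 M) at B3LYP-D3(BJ)/def2-SVP in the gas phase raises the barrier, counted from the separated molecules, by 12.4 kcal/mol.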